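Which bonds have to be made and broken in `Clc1ccc(/[CH:8]=[CH:7]/[CH2:4][O:2][CH:3]=[CH2:5])cc1>>Clc1ccc([C@H:8]([CH2:5][CH:3]=[O:2])[CH:7]=[CH2:4])cc1`? Read the labels along the chain of the reactant, and take it slowly with me. C8 carries the para-chlorophenyl ring and a double bond to C7. C7 is joined to C4, C4 to O2, O2 to C3, and C3 carries a double bond to the end carbon C5. Now look at the product. C5 is bonded to C8, and C4 has no bond to O2. So C5-C8 forms and O2-C4 breaks: you make one carbon-carbon bond and you give up one carbon-oxygen bond.

What becomes of the other bonds between these atoms? C3-O2 rises to a double bond. That is the aldehyde group of the product. C4-C7 rises to a double bond. That is its vinyl group, with C4 as the end carbon. C5-C3 drops to a single bond, and C7-C8 drops to a single bond. Count along the chain and you find two double bonds in the reactant and two in the product, one of them now between carbon and oxygen.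

And what do the new connections do to C8? In the reactant it is a doubly bonded carbon with one hydrogen. In the product it carries four different groups: the hydrogen, the aryl ring, the vinyl carbon C7 and the methylene carbon C5. The product is drawn as one of its two mirror forms.

All of this happens in one step, through one saddle point. What shape do the atoms take there? At the transition state the reacting atoms form a ring of six atoms, a chair, running O2, C3, C5, C8, C7, C4 and back to O2. How high does that saddle point stand?

No structure was relaxed in a solvent: each number there rests on single points at the gas-phase geometries and is set against the gas phase; energies are electronic, at B3LYP-D3(BJ)/def2-SVP, the barrier counted from the minimum at the reactant end of the path; 0.5 kcal/mol or less counts as about the same. For this rearrangement the calculation finds a barrier of 26.1 kcal/mol in the gas phase. With the conductor-like model, acetonitrile lowers the barrier by 0.9 kcal/mol; toluene lowers it by 0.5 kcal/mol: the second counts as about the same as in the gas phase. With SMD, acetonitrile lowers the barrier by 0.4 kcal/mol; toluene lowers it by 0.2 kcal/mol: both count as about the same as in the gas phase. The conductor-like model and SMD lie within 0.5 kcal/mol of each other in the barrier, for each solvent. Charges are IAO charges. The labelled atoms are O2, C3, C4, C5, C7 and C8 as drawn, and at them C5-C8 forms, O2-C4 breaks, C3-O2 rises to a double bond, C4-C7 rises to a double bond, C5-C3 drops to a single bond and C7-C8 drops to a single bond. Signs aside, the labelled atoms bear 0.17 e more charge at the transition state than at the reactant end of the path. Of every 100 steps computed alike whose labelled atoms bear over 0.10 e more charge, signs aside, at the transition state, acetonitrile in the conductor-like model lowers the barrier in 64, leaves it about the same in 20 and raises it in 16: this step is one of the 64 with the lower barrier; in SMD acetonitrile leaves this step's barrier about the same.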